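The reaction as drawn is `CC(=O)Oc1cccc[c:4]1[O:1]/[C:6](C)=[N:8]/C>>CC(=O)Oc1cccc[c:4]1[N:8](C)[C:6](C)=[O:1]`. On the left, O1 joins two carbons: C4, a carbon of the benzene ring, and C6, which carries a methyl group and a double bond to N8. N8 carries a methyl group of its own. The ring carbon next to C4 bears an acetoxy group. On the right, C4 is bonded to N8, and C6 is the carbonyl carbon of an acetyl group on that nitrogen, so N8 holds three carbons. What must change between the two drawings? C4-N8 forms and C4-O1 breaks. C6-N8 drops to a single bond and O1-C6 rises to a double bond. The methyl group on N8, the methyl group on C6 and the acetoxy group on the ring stay where they are.

The step drawn here, read from left to right, is a Chapman rearrangement.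

What has to be known about this step? How high is its saddle point, and counted from where? One saddle point can carry several numbers, all correct, and each of them has to say what it counts. Does the figure stay put from one level of theory to another? What does a surrounding continuum do to it? Where does the step end?

The terms come first. Barriers are counted from the reactant at its lowest located minimum; unless something else is named they are given in electronic energy, in the gas phase, at ωB97M-V/def2-TZVP//B3LYP-D3(BJ)/def2-SVP. For this step the calculation gives a barrier in electronic energy above the reactant at its lowest located minimum at ωB97M-V/def2-TZVP//B3LYP-D3(BJ)/def2-SVP in the gas phase that comes to 40.0 kcal/mol.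

What becomes of that figure on the same structures at other levels?

On the geometries optimised at B3LYP-D3(BJ)/def2-SVP, the saddle point's and those of the minima on both sides, the barrier in electronic energy above the reactant at its lowest located minimum in the gas phase comes to 39.7 kcal/mol at B3LYP-D3(BJ)/def2-SVP, 39.5 kcal/mol at B3LYP-D3(BJ)/def2-TZVP, 43.8 kcal/mol at M06-2X/6-31G(d) and 40.0 kcal/mol at ωB97M-V/def2-TZVP.

How far does each move from the level that produced the geometries? Set against B3LYP-D3(BJ)/def2-SVP, B3LYP-D3(BJ)/def2-TZVP//B3LYP-D3(BJ)/def2-SVP moves the barrier, counted from the reactant at its lowest located minimum, by 0.2 kcal/mol, which counts as about the same, both in electronic energy in the gas phase. For the remaining comparison, set against B3LYP-D3(BJ)/def2-SVP, M06-2X/6-31G(d)//B3LYP-D3(BJ)/def2-SVP raises the barrier, counted from the reactant at its lowest located minimum, by 4.1 kcal/mol, both in electronic energy in the gas phase.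

All of these numbers describe the lone molecule. What does a continuum around it change, and does the answer depend on the model? The calculation has two solvents, each in two continuum models. With the first solvent, going from the gas phase to a conductor-like polarizable continuum model of acetonitrile at B3LYP-D3(BJ)/def2-SVP, in electronic energy, lowers the barrier, counted from the reactant at its lowest located minimum, by 1.8 kcal/mol. With its other model, going from the gas phase to the SMD (solvation model based on density) continuum model of acetonitrile at B3LYP-D3(BJ)/def2-SVP, in electronic energy, lowers the barrier, counted from the reactant at its lowest located minimum, by 2.1 kcal/mol. Then comes the second solvent: going from the gas phase to a conductor-like polarizable continuum model of toluene at B3LYP-D3(BJ)/def2-SVP, in electronic energy, moves the barrier, counted from the reactant at its lowest located minimum, by 1.0 kcal/mol, which counts as about the same. With its other model, going from the gas phase to the SMD (solvation model based on density) continuum model of toluene at B3LYP-D3(BJ)/def2-SVP, in electronic energy, lowers the barrier, counted from the reactant at its lowest located minimum, by 1.3 kcal/mol.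

One question is left: where does the step lead?

The step shows a reaction energy in electronic energy between the minima at the two ends of the path at ωB97M-V/def2-TZVP//B3LYP-D3(BJ)/def2-SVP in the gas phase that comes to -18.6 kcal/mol.

The step carries a reaction energy in electronic energy between the minima at the two ends of the path at B3LYP-D3(BJ)/def2-SVP in the gas phase that comes to -19.4 kcal/mol.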